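`N#CC[N:5]=[N+:4]=[N-:3].c1ccc(C[C:2]#[CH:7])nc1`

Two small molecules stand on the left of the drawing. One is a chain of three nitrogens, N5, N4 and N3, with a formal positive charge on the central atom N4 and a formal negative charge on the terminal atom N3. N5, at the other end of the chain, is bonded to a methylene group, and this methylene group carries a cyano group. The other molecule is a terminal alkyne. C7 carries a hydrogen. C2 carries a methylene group, which links the triple bond to a pyridine ring at the ring carbon next to the ring nitrogen. N5 and C2 thus each bear a methylene group, whereas N3 bears no substituent. The cyano group and the pyridine ring are drawn alike on both sides.

The whole step is drawn as `N#CC[N:5]=[N+:4]=[N-:3].c1ccc(C[C:2]#[CH:7])nc1>>N#CC[n:5]1[n:4][n:3][cH:7][c:2]1Cc1ccccn1`. As drawn, from left to right, this step is a 1,3-dipolar cycloaddition of an azide to an alkyne.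

Two bonds form, N5-C2 and N3-C7. The drawn product holds a five-membered ring of three nitrogens and two carbons. In that ring N5 stands next to C2 and N3 next to C7, with N4 between N5 and N3. C2-C7 and N4-N3 are both ring bonds in the drawn product. The two methylene groups therefore end up on neighbouring ring atoms, N5 and C2.

The drawing leaves the energies and the course of the path open, and for these the calculation is needed. The level is B3LYP-D3(BJ)/def2-SVP in the gas phase, the energies are given in electronic energy and a barrier is counted from the complex of the two partners, unless something else is named. By bond order is meant the Wiberg bond order in the IAO basis, by charge the IAO charge. The path has a single stage.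

Where on the path does the transition state lie? 29% of the stretch of the path in which the bonds change lies before the transition state. Is that transition state early or late? Early or late is judged here by the bond orders: on average the two forming bonds have come 22% of their way at the transition state (early under 40%, late over 60%), which makes it early; the place on the way, in per cent of the stretch, is a second measure. How high does it lie? The calculation gives a barrier of 17.3 kcal/mol at B3LYP-D3(BJ)/def2-SVP in the gas phase, in electronic energy, above the complex of the two partners. Beside it stands a barrier of 22.2 kcal/mol at ωB97M-V/def2-TZVP//B3LYP-D3(BJ)/def2-SVP in the gas phase, in electronic energy, above the complex of the two partners.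

What do N5-C2 and N3-C7 look like near the middle of the stretch? 49% of the way along the stretch of the path in which the bonds change, the electronic energy at B3LYP-D3(BJ)/def2-SVP in the gas phase lies 10.5 kcal/mol above the complex of the two partners; N5-C2 measures 2.06 Å (bond order 0.48), N3-C7 measures 1.86 Å (0.65). Where do N5-C2 and N3-C7 stand at the close of the stretch? 100% of the way along that stretch, the energy lies at -58.3 kcal/mol; N5-C2 measures 1.47 Å (bond order 1.15), N3-C7 measures 1.38 Å (1.29). The path goes on beyond the point at 100% of that stretch: the energy there is still 10.9 kcal/mol above the minimum at the product end of the path. The step has a reaction energy of -69.2 kcal/mol at B3LYP-D3(BJ)/def2-SVP in the gas phase, in electronic energy, between the minima at the two ends of the path.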